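How far must the ring oxygen part from its carbon before this four-membered ring gives way, and what does the passage cost? The step in question is `C[C:7]1(C)[O:4][CH:6]=[C:8]1c1ccc([N+](=O)[O-])cc1>>C[C:7](C)=[C:8](c1ccc([N+](=O)[O-])cc1)[CH:6]=[O:4]`. The step drawn here, read from left to right, is a four-electron ring opening of a 2H-oxete.

The drawing settles the bookkeeping. The reactant holds a four-membered ring of O4, C6, C8 and C7. C7 is bonded to O4, to C8 and to two methyl groups. C6 carries one hydrogen, and C8 carries a para-nitrophenyl group. The ring has its drawn double bond between C6 and C8. No atom leaves and none joins, so the product is an isomer of the reactant. One bond breaks, O4-C7. In the drawn product, O4-C6 rises to a double bond and makes C6 an aldehyde carbon, C8-C7 rises to a double bond, and C6-C8 drops to a single bond.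

The drawing leaves several matters open. How long is O4-C7 at the saddle point? How far has that bond gone, and what has happened around the rest of the ring? Where on the path does the saddle point lie? Does the charge on the two separating atoms shift?

Bond orders are Wiberg bond orders in the IAO basis and charges are IAO charges, at B3LYP-D3(BJ)/def2-SVP. The optimised structures place O4-C7 at 1.50 Å at the reactant end of the path and O4-C7 at 2.10 Å at the transition state. The saddle point carries an O4-C7 bond order of 0.39, and O4-C7 has made 61% of its change in bond order. Around the rest of the ring, the calculation shows an O4-C6 bond order of 1.46, a C6-C8 bond order of 1.38 and a C8-C7 bond order of 1.14. On the position along the path, the transition state is late, and the path runs in one stage.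

Now the two separating atoms. The oxygen carries -0.36 e on O4 at the reactant end of the path and -0.44 e on O4 at the transition state. The carbon end of the bond has 0.26 e on C7 at the reactant end of the path and 0.28 e on C7 at the transition state.

How high is the barrier? Unless something else is named, an energy here is an electronic energy at ωB97X-D/def2-TZVP on geometries from B3LYP-D3(BJ)/def2-SVP in the gas phase, and a barrier is counted from the minimum at the reactant end of the path. For this step, the calculation yields a barrier of 27.7 kcal/mol in electronic energy above the minimum at the reactant end of the path at ωB97X-D/def2-TZVP//B3LYP-D3(BJ)/def2-SVP in the gas phase.

What happens in a continuum medium? Going from the gas phase to the SMD (solvation model based on density) continuum model of acetonitrile at B3LYP-D3(BJ)/def2-SVP, in electronic energy, lowers the barrier, counted from the reactant at its lowest located minimum, by 2.6 kcal/mol. For the second solvent, going from the gas phase to the SMD (solvation model based on density) continuum model of toluene at B3LYP-D3(BJ)/def2-SVP, in electronic energy, lowers the barrier, counted from the reactant at its lowest located minimum, by 1.3 kcal/mol.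

Where does the step end? The path closes with a -15.3 kcal/mol reaction energy in electronic energy between the minima at the two ends of the path at ωB97X-D/def2-TZVP//B3LYP-D3(BJ)/def2-SVP in the gas phase.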